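`C[N:2]([SiH3:5])[CH:8]=[O:4]>>C/[N:2]=[CH:8]/[O:4][SiH3:5]`

`C[N:2]([SiH3:5])[C:8](c1cccc(F)c1)=[O:4]>>C/[N:2]=[C:8](\c1cccc(F)c1)[O:4][SiH3:5]`

Each of the two reactions drawn here, read from left to right, is a 1,3-shift of a silyl group from nitrogen to oxygen.

The single change between the two structures lies on C8: the hydrogen member carries a hydrogen atom there, and the 3-fluorophenyl member carries a benzene ring with a fluorine atom at the meta position. Each reactant is an amide, a formamide in the hydrogen member and a benzamide in the 3-fluorophenyl member. In both, N2 bears a methyl group and a silyl group with Si5 as its silicon atom, and N2 is bonded to the carbonyl carbon C8, which is double-bonded to O4. In both reactions the Si5-O4 bond forms and the Si5-N2 bond breaks. The N2-C8 bond rises to a double bond, and the C8-O4 bond drops to a single bond. C8 is an end of neither the bond that forms nor the bond that breaks, but it is bonded to both N2 and O4, so the varied group stands next to the atoms that exchange silicon. The fluorine atom stands further off on its ring. The products are silyl imidates, with the silyl group on O4 and the methyl group still on N2.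

For either member a barrier is the height above the reactant at its lowest located minimum; at 1.0 kcal/mol or less a gap counts as too close to call; the energies in both media rest on the geometries optimised in the gas phase; the barriers are given in electronic energy, all of them at B3LYP-D3(BJ)/def2-SVP.

In the gas phase the barrier is 16.5 kcal/mol for the hydrogen member and 11.9 kcal/mol for the 3-fluorophenyl member: the 3-fluorophenyl member has the lower barrier, by 4.6 kcal/mol.

The hydrogen member comes to a barrier of 16.8 kcal/mol in a conductor-like polarizable continuum model of acetonitrile, the 3-fluorophenyl member to one of 12.2 kcal/mol; the 3-fluorophenyl member's is the lower by 4.6 kcal/mol.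

With the change of medium the hydrogen member's barrier moves by +0.3 kcal/mol and the 3-fluorophenyl member's by +0.3 kcal/mol: taken as the 3-fluorophenyl member's barrier less the hydrogen member's, the gap is -4.6 kcal/mol before the change and after, the same to the tenth.

Taking the counted pairs of the class together, 244 pairs of 171 reactions, the median size of a barrier's move is 0.8 kcal/mol, that of a gap's move 0.2 kcal/mol; 0.5 kcal/mol or less is the move of eight gaps in ten; where the gap is called in the gas phase, in 162 pairs, the order holds in the conductor-like model of acetonitrile in 152, turns in none and is too close to call in 10; the count takes in this pair too.

As for a further pair of this class, carry the gap over from the gas phase to the conductor-like model of acetonitrile unchanged and allow 0.5 kcal/mol, which covers eight cases of ten; against a gap's 0.2 kcal/mol, a barrier's own median move is 0.8 kcal/mol: twice as much or more; what is counted is what the change of medium does to a pair's gap, not the error of the continuum model.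

Worked on this pair: a move of 0.0 kcal/mol, within the allowance of 0.5 kcal/mol; the pair's order holds: the 3-fluorophenyl member has the lower barrier in the gas phase and in the conductor-like model of acetonitrile.

How often such an estimate holds was counted on some computed cases of the class; for further cases it may hold less often.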